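Study notes on one step. Start at the reactant end, where the two partners are separate molecules: `CC[CH:4]=[N+:9]=[N-:6]` and `[CH2:3]=[S:7]`. The whole step as drawn is `CC[CH:4]=[N+:9]=[N-:6].[CH2:3]=[S:7]>>CC[C@H:4]1[N:9]=[N:6][CH2:3][S:7]1`. As drawn, from left to right, this step is a 1,3-dipolar cycloaddition of a diazo compound to a thiocarbonyl group.

Reading the diazo compound: an ethyl group stands on C4, C4 carries one hydrogen and is double-bonded to N9, and N9 is double-bonded to N6. N9 has the formal plus charge, N6 the formal minus charge. Reading the thiocarbonyl partner: C3 is a methylene carbon, double-bonded to S7, and S7 has no other neighbour.

Now the product as drawn. It is a ring of five atoms, running C4, N9, N6, C3, S7 and back to C4, with the ethyl group on C4. The diazo compound gives three ring atoms, C4, N9 and N6, and the thiocarbonyl partner gives two, C3 and S7. The drawn product has no formal charges, and C4 is a stereocentre in it.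

So the bond count reads straight off the drawing. Two bonds form: C4-S7 forms and N6-C3 forms. The other pairing, carbon to carbon and nitrogen to sulfur, is absent from the drawing. C4-N9 drops to a single bond, and S7-C3 drops to a single bond. N9-N6 is drawn double on both sides.

The drawing leaves the path itself open. Conventions for the notes below: here the level is B3LYP-D3(BJ)/def2-SVP in the gas phase, energies are told in electronic energy and a barrier is measured from the complex of the two partners, save where something else is named. Charges are IAO charges and bond orders are Wiberg bond orders in the IAO basis.

Where does the transition state lie? The transition state is reached at 29% of the stretch of the path in which the bonds change. Judged by how far the bond changes have come at the transition state, 22% on average (under 40% early, over 60% late), the transition state is early; the per cent of the stretch says where it lies on the way, which is another measure.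

The atoms to read at that place are S7 and C4, then N6 and C3. The point at 29% of the stretch of the path in which the bonds change has an electronic energy at B3LYP-D3(BJ)/def2-SVP in the gas phase of 1.8 kcal/mol above the complex of the two partners, with 2.52 Å for C4-S7 (bond order 0.29), 2.30 Å for N6-C3 (0.29).

How high is that saddle point? The calculation gives a barrier that comes to 1.8 kcal/mol in electronic energy above the complex of the two partners at B3LYP-D3(BJ)/def2-SVP in the gas phase. Beside it stands a barrier that comes to 2.1 kcal/mol in electronic energy above the complex of the two partners at ωB97M-V/def2-TZVP//B3LYP-D3(BJ)/def2-SVP in the gas phase.

Do C4-S7 and N6-C3 change together or one after the other? Along the path C4-S7 and N6-C3 change together. C4-S7 and N6-C3 are about equally far along at the transition state. C4-S7 reaches half of its change at 52% of the stretch of the path in which the bonds change, and N6-C3 reaches half of its change at 54% of that stretch.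

Past the saddle point, the atoms to read are again C4, S7, N6 and C3. The point at 97% of the stretch of the path in which the bonds change has an electronic energy at B3LYP-D3(BJ)/def2-SVP in the gas phase of 25.8 kcal/mol below the complex of the two partners, with 2.01 Å for C4-S7 (bond order 0.88), 1.51 Å for N6-C3 (0.97). From the point at 97% of that stretch the energy has 4.8 kcal/mol yet to fall to the minimum at the product end of the path. The step has a reaction energy that comes to -30.6 kcal/mol in electronic energy between the minima at the two ends of the path at B3LYP-D3(BJ)/def2-SVP in the gas phase. For steps of this kind the more reliable ωB97M-V/def2-TZVP puts the reaction energy about 8 kcal/mol lower than B3LYP-D3(BJ)/def2-SVP does, which would make it about -39 kcal/mol for this step.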